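Which of the two ways in which `[CH2-]/[N+](C)=C\C(C)=O` can add to `O=C1C=CC(=O)O1` has the lower barrier, and what distinguishes their transition states?

Start with the drawn structures. In `CC(=O)/[CH:1]=[N+:5](/C)[CH2-:7]` C1 carries an acetyl group and one hydrogen and is joined by a double bond to N5, which bears a methyl group and the formal positive charge. C7, the other end of the dipole, is a bare methylene end with the formal negative charge. In `O=C1OC(=O)[CH:8]=[CH:4]1` the alkene carbons C4 and C8 each carry one hydrogen and one carbonyl group. That molecule is a five-membered cyclic anhydride, its two carbonyl groups linked through the ring oxygen.

The reaction as drawn is `CC(=O)/[CH:1]=[N+:5](/C)[CH2-:7].O=C1OC(=O)[CH:8]=[CH:4]1>>CC(=O)[C@@H:1]1[N:5](C)[CH2:7][C@H:8]2C(=O)OC(=O)[C@@H:4]12`. Two bonds form, C1-C4 and C7-C8, and C4-C8 drops to a single bond. A new ring closes through C1, N5, C7, C8 and C4, and it shares C4-C8 with the anhydride ring, which stays intact. The formal charges are gone from the product, where N5 has three single bonds, one of them to its methyl group.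

Both paths make these same bonds, and they part by name. Path 1 runs through an endo transition state and gives `CC(=O)[C@H:1]1[C@@H:4]2C(=O)OC(=O)[C@@H:8]2[CH2:7][N:5]1C`. Path 2 runs through an exo transition state and gives `CC(=O)[C@@H:1]1[C@@H:4]2C(=O)OC(=O)[C@@H:8]2[CH2:7][N:5]1C`. The two products differ only in the configuration at C1, and on both paths the acetyl group on C1 is s-cis.

The forecaster reasoned that the dipole would be a good donor and the anhydride a strong acceptor. The forecaster reasoned that the anhydride carbonyl groups would lie over the dipole in the endo approach. The forecaster thought that their overlap with the nitrogen and the carbonyl oxygen of the dipole would be favourable. The exo approach would lose that overlap. The forecaster judged that the gain would outweigh a mild cost of bringing the groups close. The forecaster expected that path 1 would have the lower barrier. The forecaster judged that the margin would be small in the gas phase, since both transition states should be early.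

Unless the sentence names something else, read every energy as electronic energy at ωB97M-V/def2-TZVP on geometries from B3LYP-D3(BJ)/def2-SVP in the gas phase and every barrier as measured from the separated molecules. As to the order of the two barriers, the blind forecast that path 1 would have the lower barrier holds: the barrier in electronic energy above the separated molecules at ωB97M-V/def2-TZVP//B3LYP-D3(BJ)/def2-SVP in the gas phase on path 1, -8.2 kcal/mol, is lower than that on path 2, -4.5 kcal/mol. The blind forecast of 1.5 kcal/mol for the gap by which path 1 would lie below the other, both barriers taken in electronic energy above the separated molecules at ωB97M-V/def2-TZVP//B3LYP-D3(BJ)/def2-SVP in the gas phase, came out 2.2 kcal/mol too small. Path 1 is favoured over path 2, of the paths computed: the barrier in electronic energy above the separated molecules at ωB97M-V/def2-TZVP//B3LYP-D3(BJ)/def2-SVP in the gas phase of path 1 lies 3.7 kcal/mol below that of path 2. For comparison, the barrier in electronic energy above the separated molecules at B3LYP-D3(BJ)/def2-SVP in the gas phase on path 1, -13.7 kcal/mol, is lower than that on path 2, -10.2 kcal/mol.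

Now the products. The reaction energy in electronic energy between the separate, relaxed molecules of the two sides at ωB97M-V/def2-TZVP//B3LYP-D3(BJ)/def2-SVP in the gas phase on path 2, -58.8 kcal/mol, and that on path 1, -59.1 kcal/mol, are about the same.

Next come the two transition states themselves. The optimised structures have C1-C4 at 2.53 Å and C7-C8 at 2.21 Å at the transition state of path 1, and C1-C4 at 2.56 Å and C7-C8 at 2.29 Å at the transition state of path 2. By bond order is meant the Wiberg bond order in the IAO basis, at B3LYP-D3(BJ)/def2-SVP. The two paths are about the same in the C1-C4 distance and the mean share of their change in bond order that the two forming bonds have made, all at the transition state. What differs is the synchronicity and the C7-C8 distance. The synchronicity at the transition state of path 1, 0.69, is smaller than that at the transition state of path 2, 0.78. C7-C8 at the transition state of path 2, 2.29 Å, is longer than that bond at the transition state of path 1, 2.21 Å.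

And the C7-C8 distance at the transition state: does it go along with the barrier?

In this pair the lower barrier in electronic energy above the separated molecules at ωB97M-V/def2-TZVP//B3LYP-D3(BJ)/def2-SVP in the gas phase goes with the shorter C7-C8 distance at the transition state.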